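`C=C/[CH:3]=[N+:5](/C)[O-:8].C[C:6](C)=[CH:2]C(F)F`

Student: Which bonds change when this nitrone and this alkene react, and how does the energy run along the path?

Tutor: Let us take it patiently, starting with the bonds to be made, C3-C2 and O8-C6, in this reaction: `C=C/[CH:3]=[N+:5](/C)[O-:8].C[C:6](C)=[CH:2]C(F)F>>C=C[C@@H:3]1[N:5](C)[O:8][C:6](C)(C)[C@@H:2]1C(F)F`. The step drawn here, read from left to right, is a 1,3-dipolar cycloaddition of a nitrone to an alkene.

Read the left side of the arrow first. In the first partner, C3 is doubly bonded to N5, and C3 also carries the vinyl group. N5 bears a formal positive charge and a methyl group. It is singly bonded to O8, which bears a formal negative charge. In the second partner, C2 is doubly bonded to C6. C6 carries two methyl groups, and C2 carries the difluoromethyl group and one hydrogen.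

Now read the right side. Two bonds form: C3-C2 joins the two carbons, and O8-C6 joins the oxygen to the carbon with the two methyl groups. C3-N5 drops to a single bond, and C2-C6 drops to a single bond as well. Both formal charges are gone. The atoms now link up as C3, N5, O8, C6, C2 and back to C3, so a ring closes. The drawn product holds a ring of five atoms. The transition state treated here is the exo one.

Three things stay open, and we take them in turn as we walk the path from the reactant end. Two conventions come first. The bond orders are of Wiberg's kind, in the IAO basis. Unless something else is named, barriers are counted from the complex of the two partners and given in electronic energy, in the gas phase, at B3LYP-D3(BJ)/def2-SVP.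

Keep your eye on the pair C3 and C2 and on the pair O8 and C6. 26% of the way along the stretch of the path in which the bonds change, the electronic energy at B3LYP-D3(BJ)/def2-SVP in the gas phase lies 15.2 kcal/mol above the complex of the two partners; C3-C2 measures 2.54 Å (bond order 0.11), O8-C6 measures 2.30 Å (0.14).

Where does the transition state lie? The transition state is reached at 52% of the stretch of the path in which the bonds change. Judged by how far the bond changes have come, the transition state is early.

How high is the top of the path? The calculation puts the climb at a 20.5 kcal/mol barrier in electronic energy above the complex of the two partners at B3LYP-D3(BJ)/def2-SVP in the gas phase. Beside it stands a 22.5 kcal/mol barrier in electronic energy above the complex of the two partners at ωB97M-V/def2-TZVP//B3LYP-D3(BJ)/def2-SVP in the gas phase.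

Do C3-C2 and O8-C6 change one after the other, or together? Along the path O8-C6 and C3-C2 change together. In numbers, C3-C2 is half changed at 59% of the stretch of the path in which the bonds change, and O8-C6 is half changed at 58% of that stretch. Along the path the bonds change in one stage.

Now return to the same four atoms, C3, C2, O8 and C6, beyond the transition state. 74% of the way along the stretch of the path in which the bonds change, the electronic energy at B3LYP-D3(BJ)/def2-SVP in the gas phase lies 14.1 kcal/mol above the complex of the two partners; C3-C2 measures 1.94 Å (bond order 0.68), O8-C6 measures 1.82 Å (0.63).

From the point at 74% of that stretch the energy has 26.9 kcal/mol yet to fall to the minimum at the product end of the path. The calculation gives a reaction energy of -12.8 kcal/mol in electronic energy between the minima at the two ends of the path at B3LYP-D3(BJ)/def2-SVP in the gas phase.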